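`CS(=O)(=O)[C:7]([CH:5]=[CH2:6])=[CH2:4].Clc1ccccc1[CH:3]=[O:9]`

What happens to this ring closure when the 2-chlorophenyl group on C3 is replaced by a propyl group?

Begin with the ring of six reacting atoms: C4, C7, C5 and C6 from the diene, C3 and O9 from the aldehyde. Here is the step as drawn for the 2-chlorophenyl member: `CS(=O)(=O)[C:7]([CH:5]=[CH2:6])=[CH2:4].Clc1ccccc1[CH:3]=[O:9]>>CS(=O)(=O)[C:7]1=[CH:5][CH2:6][C@@H:3](c2ccccc2Cl)[O:9][CH2:4]1`. The diene is `[CH2:6]=[CH:5][C:7](=[CH2:4])S(C)(=O)=O`, with its methylsulfonyl group on C7, and both members use it. The aldehyde is `O=Cc1ccccc1Cl` in one member and `CCCC=O` in the other, and the propyl member ends as `CCC[C@H]1CC=C(S(C)(=O)=O)CO1`.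

Now read the drawing bond by bond. C6-C3 forms and C4-O9 forms, and these two new bonds close the ring. C3-O9 drops to a single bond. C7-C4 drops to a single bond, and so does C6-C5. C5-C7 rises to a double bond.

The one change sits directly on C3, an atom that gains a bond in this step. Nothing else differs between the two reactions. That leaves some plain questions open. How high is the barrier in each member? How do the two new bonds stand at each transition state? Where does the step end?

Take the barrier to begin with. Here the level is ωB97M-V/def2-TZVP//B3LYP-D3(BJ)/def2-SVP in the gas phase, energies are told in electronic energy and a barrier is measured from the separated molecules, save where something else is named. With the group on C3 as the one difference, from the 2-chlorophenyl member to the propyl member the barrier in electronic energy above the separated molecules at ωB97M-V/def2-TZVP//B3LYP-D3(BJ)/def2-SVP in the gas phase goes up by 5.2 kcal/mol, from 17.8 kcal/mol to 23.0 kcal/mol.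

Next, look at each transition state. The group stands on C3. The next bond to ask about is C6-C3. How long is it in each member? C6-C3 at the transition state of the 2-chlorophenyl member, 2.20 Å, is longer than that bond at the transition state of the propyl member, 2.13 Å.

Now the other new bond, C4-O9, which joins the aldehyde oxygen to the methylene end of the diene. How long is that one? C4-O9 at the transition state of the 2-chlorophenyl member, 1.84 Å, is shorter than that bond at the transition state of the propyl member, 1.96 Å.

Charges come next, and one definition is needed for them: by bond order is meant the Wiberg bond order in the IAO basis, by charge the IAO charge, at B3LYP-D3(BJ)/def2-SVP. O9 stands at one end of that second new bond, and it is the atom to compare. The charge on O9 at the transition state of the 2-chlorophenyl member, -0.40 e, is more positive than that at the transition state of the propyl member, -0.43 e. On the carbons, the two members are about the same in the charge on C6, the charge on C4 and the charge on C3, all at the transition state.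

Where does each transition state sit on its path? The transition state is central in both members. And where does the step end? The reaction energy in electronic energy between the separate, relaxed molecules of the two sides at ωB97M-V/def2-TZVP//B3LYP-D3(BJ)/def2-SVP in the gas phase for the 2-chlorophenyl member, -29.5 kcal/mol, and that for the propyl member, -30.3 kcal/mol, are about the same.

One further comparison can stand beside the pair of barriers you have already seen: the barrier in electronic energy above the separated molecules at B3LYP-D3(BJ)/def2-SVP in the gas phase for the propyl member, 18.4 kcal/mol, is higher than that for the 2-chlorophenyl member, 10.8 kcal/mol.

Does the C4-O9 distance go along with the barrier in this pair?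

In this pair the lower barrier in electronic energy above the separated molecules at ωB97M-V/def2-TZVP//B3LYP-D3(BJ)/def2-SVP in the gas phase goes with the shorter C4-O9 distance at the transition state.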